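Two bonds have to be made in `CCC[C:1]#[N+:8][S-:2].CO[CH:9]=[CH2:4]>>CCC[C:1]1=[N:8][S:2][CH2:4][C@H:9]1OC`: C1-C9 and S2-C4. Nothing breaks outright. C1-N8 is drawn triple on the left and double on the right. C9-C4 drops to a single bond. I read the partners next. C1 carries the propyl chain, N8 bears a formal positive charge, and S2 bears a formal negative one. In the other molecule, C9 carries the methoxy group and C4 is the methylene end. So C1 meets C9, S2 meets C4, and the chain closes on itself.

The step drawn here, read from left to right, is a 1,3-dipolar cycloaddition of a nitrile sulfide to an alkene.

Now I have three questions. How high is the climb to the saddle point? From which starting point do I count it? Does the number stay put when the level changes? I need an energy now. Unless something else is named, an energy here is an electronic energy at ωB97M-V/def2-TZVP on geometries from B3LYP-D3(BJ)/def2-SVP in the gas phase, and a barrier is counted from the separated molecules.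

I begin with the usual count, and for this saddle point the calculation gives a 13.1 kcal/mol barrier in electronic energy above the separated molecules at ωB97M-V/def2-TZVP//B3LYP-D3(BJ)/def2-SVP in the gas phase.

Now the starting point. I move my zero and get a 19.9 kcal/mol barrier in electronic energy above the complex of the two partners at ωB97M-V/def2-TZVP//B3LYP-D3(BJ)/def2-SVP in the gas phase.

I step back to the level of the geometries and ask how far apart the two zeros lie. Counted from the complex of the two partners the barrier in electronic energy at B3LYP-D3(BJ)/def2-SVP in the gas phase is 8.9 kcal/mol higher than counted from the separated molecules. The depth of the complex is no sharp number here: in a double-zeta basis close partners borrow each other's basis functions, and that lowers both the complex and the transition state by a few kcal/mol against the separated molecules.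

Next comes the level. I keep the structures and swap the method. On the geometries optimised at B3LYP-D3(BJ)/def2-SVP, the saddle point's and those of the minima on both sides, the barrier in electronic energy above the separated molecules in the gas phase comes to 7.9 kcal/mol at B3LYP-D3(BJ)/def2-SVP, 6.9 kcal/mol at PBE0-D3(BJ)/def2-SVP, 9.6 kcal/mol at PBE0-D3(BJ)/def2-TZVP and 13.1 kcal/mol at ωB97M-V/def2-TZVP.

I take the changes one at a time. I change the functional and keep the basis. Going from B3LYP-D3(BJ)/def2-SVP to PBE0-D3(BJ)/def2-SVP//B3LYP-D3(BJ)/def2-SVP, in electronic energy in the gas phase, moves the barrier, counted from the separated molecules, by 0.9 kcal/mol, which counts as about the same. Then I change the basis as well. Going from B3LYP-D3(BJ)/def2-SVP to PBE0-D3(BJ)/def2-TZVP//B3LYP-D3(BJ)/def2-SVP, in electronic energy in the gas phase, raises the barrier, counted from the separated molecules, by 1.8 kcal/mol.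

Last question: where does the step lead? The product `CCCC1=NSC[C@H]1OC` holds a five-membered ring, and its formal charges are gone.

The step shows a -29.8 kcal/mol reaction energy in electronic energy between the minima at the two ends of the path at B3LYP-D3(BJ)/def2-SVP in the gas phase.

The step shows a -38.6 kcal/mol reaction energy in electronic energy between the minima at the two ends of the path at ωB97M-V/def2-TZVP//B3LYP-D3(BJ)/def2-SVP in the gas phase.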